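Which end of the diene meets which end of the aldehyde here, and how high is the barrier on each way of joining them?

Let us begin with the two molecules as drawn, the diene `Cl/[CH:4]=[CH:5]/[CH:2]=[CH2:7]` and the aldehyde `CC(=O)OC[CH:8]=[O:6]`. The diene has four carbons in a row. C4 at one end carries the chlorine, C7 at the other end is a bare methylene, and C5 and C2 are the two inner carbons. In the aldehyde, C8 is the carbonyl carbon, O6 is its oxygen, and C8 carries the acetoxymethyl group.

The diene offers its two ends and the aldehyde offers C8 and O6, and two new bonds form between them. That leaves two ways of pairing. The ortho pairing is drawn in `Cl/[CH:4]=[CH:5]/[CH:2]=[CH2:7].CC(=O)OC[CH:8]=[O:6]>>CC(=O)OC[C@H:8]1[C@H:4](Cl)[CH:5]=[CH:2][CH2:7][O:6]1`: C4-C8 forms and C7-O6 forms. The meta pairing is drawn in `Cl/[CH:4]=[CH:5]/[CH:2]=[CH2:7].CC(=O)OC[CH:8]=[O:6]>>CC(=O)OC[C@H:8]1[CH2:7][CH:2]=[CH:5][C@@H:4](Cl)[O:6]1`: C7-C8 forms and C4-O6 forms. In both, C8-O6, C4-C5 and C2-C7 drop to single bonds, C5-C2 rises to a double bond, and a ring of six atoms closes. Each pairing comes as an exo and an endo path, named by the acetoxymethyl group. Exo ortho gives `CC(=O)OC[C@@H]1OCC=C[C@H]1Cl`, endo meta gives `CC(=O)OC[C@H]1CC=C[C@@H](Cl)O1`, endo ortho gives `CC(=O)OC[C@@H]1OCC=C[C@@H]1Cl`, and exo meta gives `CC(=O)OC[C@H]1CC=C[C@H](Cl)O1`.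

The forecaster reasoned that C8 would be the electrophilic atom of the aldehyde. It thought that chlorine on C4 would feed charge into the diene and build it up at C7. The forecaster expected that the barriers of the meta paths would lie clearly below those of the ortho paths. The forecaster argued that a saturated acetoxymethyl arm would bring no conjugation to reward the endo arrangement, and that it would meet the diene backbone there. The forecaster expected that exo would lie below endo in both pairings.

Unless something else is named, an energy here is an electronic energy at ωB97M-V/def2-TZVP on geometries from B3LYP-D3(BJ)/def2-SVP in the gas phase and a barrier is counted from the separated molecules. The blind forecast that the barriers would rise in the order the exo meta path, the endo meta path, the exo ortho path and the endo ortho path does not hold: in rising order of the barrier in electronic energy above the separated molecules at ωB97M-V/def2-TZVP//B3LYP-D3(BJ)/def2-SVP in the gas phase: the endo meta path, 22.2 kcal/mol; the endo ortho path, 23.8 kcal/mol, and the exo meta path, 24.8 kcal/mol, about the same; the exo ortho path, 26.0 kcal/mol.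

How far have the new bonds come at each transition state? Bond orders are Wiberg bond orders in the IAO basis, at B3LYP-D3(BJ)/def2-SVP. The optimised structures begin with lengths of 2.14 Å for C4-C8 and 1.98 Å for C7-O6 at the transition state of the exo ortho path. C4-C8 has covered 42% of the way to its product bond order, and C7-O6 has covered 40% of the way to its product bond order. Next comes lengths of 1.97 Å for C7-C8 and 2.11 Å for C4-O6 at the transition state of the endo meta path. C7-C8 has covered 51% of the way to its product bond order, and C4-O6 has covered 28% of the way to its product bond order. Then we meet lengths of 2.07 Å for C4-C8 and 1.99 Å for C7-O6 at the transition state of the endo ortho path. C4-C8 has covered 46% of the way to its product bond order, and C7-O6 has covered 40% of the way to its product bond order. The fourth structure has lengths of 2.03 Å for C7-C8 and 2.07 Å for C4-O6 at the transition state of the exo meta path. C7-C8 has covered 48% of the way to its product bond order, and C4-O6 has covered 30% of the way to its product bond order.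

Now compare the two endo paths directly. The endo meta path is favoured over the endo ortho path, of the paths computed. In the calculation, the barrier in electronic energy above the separated molecules at ωB97M-V/def2-TZVP//B3LYP-D3(BJ)/def2-SVP in the gas phase of the endo meta path lies 1.6 kcal/mol below that of the endo ortho path.

Where on the path do the four transition states stand? The transition state of the exo ortho path is central, and the transition state of the endo meta path is early. Likewise, the transition state of the endo ortho path is central, and the transition state of the exo meta path is early. As for the two new bonds, C4-C8 and C7-O6 are about equally far along at the transition state of the exo ortho path. At the transition state of the endo meta path, C4-O6 is less advanced than C7-C8, and C7-C8 is further along than C4-O6 at the transition state of the exo meta path.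

A second set of barriers comes from the geometry step itself. It gives a barrier of 18.7 kcal/mol in electronic energy above the separated molecules at B3LYP-D3(BJ)/def2-SVP in the gas phase on the exo ortho path and a barrier of 16.5 kcal/mol in electronic energy above the separated molecules at B3LYP-D3(BJ)/def2-SVP in the gas phase on the endo meta path. It also gives a barrier of 16.8 kcal/mol in electronic energy above the separated molecules at B3LYP-D3(BJ)/def2-SVP in the gas phase on the endo ortho path and a barrier of 19.3 kcal/mol in electronic energy above the separated molecules at B3LYP-D3(BJ)/def2-SVP in the gas phase on the exo meta path.

Now the reaction energies. In rising order of the reaction energy in electronic energy between the separate, relaxed molecules of the two sides at ωB97M-V/def2-TZVP//B3LYP-D3(BJ)/def2-SVP in the gas phase: the exo meta path, -33.9 kcal/mol; the endo meta path, -31.4 kcal/mol; the endo ortho path, -28.7 kcal/mol, and the exo ortho path, -28.5 kcal/mol, about the same. Does the reaction energy go along with the barrier here? Among the four paths, in three of the four pairs that differ in both, the lower barrier in electronic energy above the separated molecules at ωB97M-V/def2-TZVP//B3LYP-D3(BJ)/def2-SVP in the gas phase goes with the lower reaction energy between the separate, relaxed molecules of the two sides, in the other one with the higher; in one further pair the barrier differs though the reaction energy does not.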